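The bonds to be made and broken are named by the atom labels of the reaction as drawn, `CC(=O)/[CH:5]=[N+:8](/C)[O-:4].N#CC[CH:7]=[CH2:9]>>CC(=O)[C@@H:5]1[N:8](C)[O:4][C@H:7](CC#N)[CH2:9]1`. As drawn, from left to right, this step is a 1,3-dipolar cycloaddition of a nitrone to an alkene. Two bonds form, C5-C9 and O4-C7. C5-N8 drops to a single bond, and C9-C7 drops to a single bond. N8-O4 is drawn as a single bond on both sides of the arrow. The nitrone is `CC(=O)/[CH:5]=[N+:8](/C)[O-:4]`. Its carbon C5 carries one hydrogen and an acetyl group, and its double bond runs to N8. N8 carries a methyl group and the formal positive charge, while O4 is a terminal oxygen, joined to N8 alone, with the formal negative charge. The alkene is `N#CC[CH:7]=[CH2:9]`. Its C9 is a methylene end with two hydrogens, and C7 carries one hydrogen and a cyanomethyl group. The pairing as drawn joins C5 of the nitrone to the methylene end C9, and O4 to the substituted carbon C7. At the saddle point the reacting atoms form a ring of five atoms, and the arrangement is exo, with the acetyl group's carbonyl s-trans to the C5-N8 double bond. The product is uncharged and holds a new saturated five-membered ring of C5, C9, C7, O4 and N8, in which C5 bears the acetyl group and C7 the cyanomethyl group, each on a stereocentre with one hydrogen. Gas phase, electronic energies, barriers from the separated molecules; the geometries come from B3LYP-D3(BJ)/def2-SVP. -8.3 kcal/mol: by so much this step's barrier moves from B3LYP/def2-SVP, 16.4 kcal/mol, to B3LYP-D3(BJ)/def2-SVP, 8.1 kcal/mol. The class's own record, 299 steps computed alike: a median move of -8.6 kcal/mol, eight of ten from -10.1 kcal/mol to -7.3 kcal/mol: this step lies inside that span. For a next step of this class computed alike: add the class's median to the barrier at B3LYP/def2-SVP and allow for 1.5 kcal/mol: in eight of ten or more of these steps the sum lay that near the barrier at B3LYP-D3(BJ)/def2-SVP. For this step the sum is 7.8 kcal/mol and the barrier at B3LYP-D3(BJ)/def2-SVP 8.1 kcal/mol: 0.3 kcal/mol apart, within the allowance; taken as it is, the barrier at B3LYP/def2-SVP misses that at B3LYP-D3(BJ)/def2-SVP by 8.3 kcal/mol; this step is one of the 299 steps counted.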